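What the forecaster could see was the drawn step `[N-:4]=[N+:6]=[O:8].C1CC([CH:3]=[CH2:2])C1>>C1CC([C@@H:3]2[N:4]=[N:6][O:8][CH2:2]2)C1`, together with the list of bonds that change, the level and the medium. It could see no number of the calculation, neither an energy nor a distance.

As drawn, from left to right, this step is a 1,3-dipolar cycloaddition of nitrous oxide to an alkene.

Partner A is `[N-:4]=[N+:6]=[O:8]`, which bears N4, N6 and O8, and partner B is `[CH2:2]=[CH:3]C1CCC1`, which bears C2 and C3.

The drawing shows a three-atom chain running from N4 through N6 to O8. On the other side stands a double bond between C2 and C3, where C2 is a terminal methylene end and C3 carries a cyclobutyl group, a four-membered ring. Two bonds form, O8-C2 and N4-C3. C2-C3 drops to a single bond, and O8-N6 drops to a single bond. The product carries a five-membered ring with a nitrogen-nitrogen double bond, and the cyclobutyl group stays on the ring carbon bonded to nitrogen.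

From these structures one would expect a reluctant dipole. The forecaster reasoned that nitrous oxide was a stable, poorly polarizable molecule with frontier orbitals lying away from those of a simple alkene. The gap to be bridged should be large, and the barrier should be high. The cyclobutyl group was thought to be a weak donor that should help only slightly. The forecaster argued that nitrogen on the more substituted carbon was the less well matched orientation. That should put the barrier at the upper end of what nitrous oxide demands. The forecaster assumed that the nitrogen end of the dipole was the more reactive end. N4-C3 should then be the shorter partial bond, and O8-C2 should be the longer one. A high barrier with moderate exothermicity should place the transition state roughly midway between the separated molecules and the ring.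

The calculation now takes over. Energies are given in electronic energy with zero-point energy at PBE0-D3(BJ)/def2-TZVP//B3LYP-D3(BJ)/def2-SVP in the gas phase and a barrier is counted from the separated molecules, unless something else is named. For this step, the path runs in one stage, and the saddle point has a single imaginary frequency of 449i cm-1.

The energy of the saddle point splits into the cost of deforming each partner and the interaction between the deformed pair. The 35.0 kcal/mol of electronic energy to distort partner A, the 8.5 kcal/mol of electronic energy to distort partner B and the electronic interaction energy of -20.2 kcal/mol between them add up to the barrier of 23.3 kcal/mol in electronic energy above the separated molecules at B3LYP-D3(BJ)/def2-SVP in the gas phase. The climb itself comes out as a 26.9 kcal/mol barrier at PBE0-D3(BJ)/def2-TZVP//B3LYP-D3(BJ)/def2-SVP in the gas phase, in electronic energy with zero-point energy, above the separated molecules. The blind forecast of 29.0 kcal/mol for the barrier in electronic energy with zero-point energy above the separated molecules at PBE0-D3(BJ)/def2-TZVP//B3LYP-D3(BJ)/def2-SVP in the gas phase lies 2.1 kcal/mol over the calculated value. The step as a whole carries a -8.2 kcal/mol reaction energy at PBE0-D3(BJ)/def2-TZVP//B3LYP-D3(BJ)/def2-SVP in the gas phase, in electronic energy with zero-point energy, between the separate, relaxed molecules of the two sides.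

Next come the two new bonds, starting from the finished ring. The product has an O8-C2 distance of 1.44 Å at the product end of the path and an N4-C3 distance of 1.48 Å. The optimised saddle point has an O8-C2 distance of 2.06 Å at the transition state. The forecast of 2.35 Å for O8-C2 is 0.29 Å longer than the calculated value. On the nitrogen side of the ring, the same structure has an N4-C3 distance of 2.02 Å. The forecast of 2.15 Å for N4-C3 is 0.13 Å longer than the calculated value and counts as a hit.

What remains is the look of the transition state, and distances alone leave that open. The bond orders are of Wiberg's kind, in the IAO basis and the charges are IAO charges, at B3LYP-D3(BJ)/def2-SVP. The two new contacts have a bond order of 0.36 for O8-C2 at the transition state and a bond order of 0.43 for N4-C3. Among the bonds already present in the partners, the saddle point has a bond order of 1.39 for O8-N6, a bond order of 1.48 for C2-C3 and a bond order of 2.09 for N4-N6. Electrons have also moved between the molecules: partner B has given up 0.16 e of charge at the transition state, and partner A has taken up 0.16 e of charge at the transition state. The methylene end C2 carries a charge of -0.30 e on C2 at the reactant end of the path and a charge of -0.22 e on C2 at the transition state.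

Turning to the motion across the saddle point, O8-C2 makes up 51% of the stretching of the two forming bonds in the imaginary mode, and N4-C3 makes up 49% of the stretching of the two forming bonds in the imaginary mode. The structure has a synchronicity of 0.92 at the transition state. Measured against the product, O8-C2 stands at 38% of its change in bond order at the transition state, and N4-C3 stands at 44% of its change in bond order. On average the two forming bonds stand at 41% of their change in bond order. The blind forecast that the transition state would be central holds: this is a central transition state.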